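`CC/[CH:8]=[CH:6]/[CH:4]=[CH2:3].O=C1NC(=O)[CH:2]=[CH:7]1`

Let us start at the board with the ring in which the bonds change: at the saddle point the reacting atoms C3, C4, C6, C8, C2 and C7 form a ring of six atoms, and the reaction as drawn is `CC/[CH:8]=[CH:6]/[CH:4]=[CH2:3].O=C1NC(=O)[CH:2]=[CH:7]1>>CC[C@@H:8]1[CH:6]=[CH:4][CH2:3][C@@H:7]2C(=O)NC(=O)[C@H:2]12`. As drawn, from left to right, this step is a Diels-Alder reaction.

We read the left side atom by atom. The diene runs along the chain C3, C4, C6, C8, with one double bond between C3 and C4 and another between C6 and C8, and C8 carries an ethyl group. Its partner holds a double bond between C7 and C2, inside a ring of five atoms that also contains two carbonyl carbons and a nitrogen with its hydrogen.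

Now we go to the right side. Two bonds form, C3-C7 and C8-C2. C3-C4 drops to a single bond, C6-C8 drops to a single bond, and C7-C2 drops to a single bond. C4-C6 rises to a double bond. The transition state is endo: the rest of the dienophile's ring, the ring that holds C7 and C2, points towards the diene's two inner carbons, C4 and C6.

The saddle point and the minima on both sides are optimised at B3LYP-D3(BJ)/def2-SVP. Every other level we use is a single point on those geometries. So we have some open questions on the board. How high is the barrier at each level? How far apart are the levels on this one saddle point? And what reaction energy does each level give?

We need a convention for the energies: here the level is B3LYP-D3(BJ)/def2-SVP in the gas phase, energies are told in electronic energy and a barrier is measured from the separated molecules, save where something else is named. Our order goes by the names of the levels: another basis set, then another functional on the same basis set, then a level where both names differ.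

We take the basis set to begin with. Going from B3LYP-D3(BJ)/def2-SVP to B3LYP-D3(BJ)/def2-TZVP//B3LYP-D3(BJ)/def2-SVP, in electronic energy in the gas phase, raises the barrier, counted from the separated molecules, by 4.5 kcal/mol. Next comes the functional on the same basis set, and going from B3LYP-D3(BJ)/def2-SVP to ωB97X-D/def2-SVP//B3LYP-D3(BJ)/def2-SVP, in electronic energy in the gas phase, raises the barrier, counted from the separated molecules, by 4.1 kcal/mol. For the third level both names differ, and going from B3LYP-D3(BJ)/def2-SVP to M06-2X/6-31G(d)//B3LYP-D3(BJ)/def2-SVP, in electronic energy in the gas phase, raises the barrier, counted from the separated molecules, by 2.5 kcal/mol.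

Now we write the barriers themselves in a column, in the same order. The column starts with a barrier of 3.6 kcal/mol above the separated molecules, in electronic energy at B3LYP-D3(BJ)/def2-SVP in the gas phase. Beneath it we write a barrier of 8.1 kcal/mol above the separated molecules, in electronic energy at B3LYP-D3(BJ)/def2-TZVP//B3LYP-D3(BJ)/def2-SVP in the gas phase. The next line holds a barrier of 7.7 kcal/mol above the separated molecules, in electronic energy at ωB97X-D/def2-SVP//B3LYP-D3(BJ)/def2-SVP in the gas phase. The column closes with a barrier of 6.1 kcal/mol above the separated molecules, in electronic energy at M06-2X/6-31G(d)//B3LYP-D3(BJ)/def2-SVP in the gas phase.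

Now the reaction energies, in a second column and in the same order. This column starts with a reaction energy of -47.4 kcal/mol between the separate, relaxed molecules of the two sides, in electronic energy at B3LYP-D3(BJ)/def2-SVP in the gas phase. Beneath it stands a reaction energy of -38.6 kcal/mol between the separate, relaxed molecules of the two sides, in electronic energy at B3LYP-D3(BJ)/def2-TZVP//B3LYP-D3(BJ)/def2-SVP in the gas phase. Then we write a reaction energy of -55.7 kcal/mol between the separate, relaxed molecules of the two sides, in electronic energy at ωB97X-D/def2-SVP//B3LYP-D3(BJ)/def2-SVP in the gas phase. The column closes with a reaction energy of -52.7 kcal/mol between the separate, relaxed molecules of the two sides, in electronic energy at M06-2X/6-31G(d)//B3LYP-D3(BJ)/def2-SVP in the gas phase. Outside that comparison, ωB97M-V/def2-TZVP, which benchmarks usually find more accurate, gives this step a barrier of 10.8 kcal/mol and a reaction energy of -48.3 kcal/mol on the same geometries.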